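`Br/[CH:2]=[CH:8]/[CH:1]=[CH2:9].CN(C)C(=O)[CH:5]=[CH2:3]`

Both reactions start from the same diene, `[CH2:9]=[CH:1]/[CH:8]=[CH:2]/Br`. Its bromine sits on C2, one end of the diene, and the other end, C9, is a bare methylene. The other component is an alkene with a double bond between C5 and C3. C3 is again a bare methylene, and C5 carries a carbonyl group. In `[CH2:3]=[CH:5]C(=O)N(C)C` that carbonyl carbon bears a nitrogen with two methyl groups, and in `[CH2:3]=[CH:5]C(=O)OC` it bears a methoxy oxygen. That is the one change between the two reactions, and it sits directly on C5, an atom that takes on a new bond. C9-C5 forms at that end of the alkene, and C2-C3 forms at the other.

The forecaster reasoned that the barrier would depend mainly on how strongly the group activates the double bond between C5 and C3. It reasoned that the ester oxygen would give back only weakly to the carbonyl. It argued that the amide nitrogen would push its lone pair strongly into the carbonyl. The amide alkene should then be less activated than the ester alkene. The forecaster expected the methoxycarbonyl member to have the lower barrier. The forecaster also guessed how wide the gap between the two would be.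

Energies are given in electronic energy at ωB97M-V/def2-TZVP//B3LYP-D3(BJ)/def2-SVP in the gas phase, unless something else is named, and a barrier is counted from the separated molecules. The blind forecast that the methoxycarbonyl member would have the lower barrier does not hold: the barrier in electronic energy above the separated molecules at ωB97M-V/def2-TZVP//B3LYP-D3(BJ)/def2-SVP in the gas phase for the dimethylcarbamoyl member, 15.9 kcal/mol, is lower than that for the methoxycarbonyl member, 17.2 kcal/mol. As for the width of that gap, the blind forecast of 1.5 kcal/mol for the gap by which the methoxycarbonyl member would lie below the other, both barriers taken in electronic energy above the separated molecules at ωB97M-V/def2-TZVP//B3LYP-D3(BJ)/def2-SVP in the gas phase, came out 2.8 kcal/mol too large. Read from one member to the other, the barrier in electronic energy above the separated molecules at ωB97M-V/def2-TZVP//B3LYP-D3(BJ)/def2-SVP in the gas phase of the dimethylcarbamoyl member lies 1.3 kcal/mol below that of the methoxycarbonyl member.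

Now for the structures at the saddle point. The group stands on C5. The next bond to ask about is C9-C5, with C2-C3 beside it at the other end of the alkene. C9-C5 at the transition state of the dimethylcarbamoyl member, 2.38 Å, is longer than C2-C3, 2.12 Å, and C9-C5 at the transition state of the methoxycarbonyl member, 2.38 Å, is longer than C2-C3, 2.14 Å.

Bond orders give a second way to follow these two new bonds, and bond orders are Wiberg bond orders in the IAO basis, at B3LYP-D3(BJ)/def2-SVP. Set side by side, the two members are about the same in the C9-C5 distance, the C2-C3 distance, the mean share of their change in bond order that the two forming bonds have made and the synchronicity, all at the transition state. As for the place of the saddle point on the path, the transition state is early in both members.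

Each product is a six-membered ring with the bromine on C2, the group on C5 and the methylene C3 between them. In both, C1-C8 rises to a double bond and C9-C1, C2-C8 and C3-C5 drop to single bonds. That leaves the end of the step. The reaction energy in electronic energy between the separate, relaxed molecules of the two sides at ωB97M-V/def2-TZVP//B3LYP-D3(BJ)/def2-SVP in the gas phase for the dimethylcarbamoyl member, -51.9 kcal/mol, is lower than that for the methoxycarbonyl member, -49.4 kcal/mol.

The barrier in electronic energy above the separated molecules at B3LYP-D3(BJ)/def2-SVP in the gas phase for the dimethylcarbamoyl member, 9.6 kcal/mol, is lower than that for the methoxycarbonyl member, 10.9 kcal/mol.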